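In the reaction `C[N+:5](=[CH2:4])[N-:6]C(=O)C(F)(F)F.C[C:2]#[C:7]c1ncco1>>C[N:5]1[CH2:4][C:2](C)=[C:7](c2ncco2)[N:6]1C(=O)C(F)(F)F`, the first molecule has C4 as a bare methylene end, doubly bonded to N5, and N5 carries a methyl group and a formal positive charge. N6 is bonded to N5 and bears a formal negative charge and a trifluoroacetyl group. In the second molecule, C2 bears a methyl group, C7 bears an oxazole ring, and a triple bond joins these two carbons.

Which bonds must change? Two bonds form, C4-C2 and N6-C7, and they close a five-membered ring of C4, N5, N6, C7 and C2. C4-N5 drops to a single bond, and C2-C7 is drawn as a double bond in the product.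

The step drawn here, read from left to right, is a 1,3-dipolar cycloaddition of an azomethine imine to an alkyne.

How high should the climb be, judged from the structures alone? The forecaster expected a reactive dipole to meet an alkyne with no conformational penalty to pay. Against that, the alkyne would have to distort at the transition state, because both of its carbons carry a substituent. The oxazole ring on C7 should also partly lose its conjugation there.

And where should the step end? The forecaster reasoned that two pi bonds would be traded for two new sigma bonds. It concluded that the step should run downhill, tempered by the lost conjugation between the alkyne and the oxazole ring.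

How high is the saddle point in the calculation? Here the level is ωB97M-V/def2-TZVP//B3LYP-D3(BJ)/def2-SVP in the gas phase, energies are told in electronic energy and a barrier is measured from the complex of the two partners, save where something else is named. The calculation finds a 22.9 kcal/mol barrier at ωB97M-V/def2-TZVP//B3LYP-D3(BJ)/def2-SVP in the gas phase, in electronic energy, above the complex of the two partners. The blind forecast of 17.0 kcal/mol for the barrier in electronic energy above the complex of the two partners at ωB97M-V/def2-TZVP//B3LYP-D3(BJ)/def2-SVP in the gas phase proved 5.9 kcal/mol too low.

What do other levels make of the same saddle point? The barrier in electronic energy above the complex of the two partners in the gas phase, always with the saddle point and the minima on both sides as optimised at B3LYP-D3(BJ)/def2-SVP, comes to 19.2 kcal/mol at B3LYP-D3(BJ)/def2-SVP, 21.1 kcal/mol at M06-2X/6-31G(d), 22.8 kcal/mol at M06-2X/def2-TZVP, 17.7 kcal/mol at PBE0-D3(BJ)/def2-SVP and 22.9 kcal/mol at ωB97M-V/def2-TZVP. Shift by shift, set against B3LYP-D3(BJ)/def2-SVP, M06-2X/6-31G(d)//B3LYP-D3(BJ)/def2-SVP raises the barrier, counted from the complex of the two partners, by 1.9 kcal/mol; both barriers are in electronic energy in the gas phase. Next, set against B3LYP-D3(BJ)/def2-SVP, M06-2X/def2-TZVP//B3LYP-D3(BJ)/def2-SVP raises the barrier, counted from the complex of the two partners, by 3.6 kcal/mol; both barriers are in electronic energy in the gas phase. In the other direction, set against B3LYP-D3(BJ)/def2-SVP, PBE0-D3(BJ)/def2-SVP//B3LYP-D3(BJ)/def2-SVP lowers the barrier, counted from the complex of the two partners, by 1.5 kcal/mol; both barriers are in electronic energy in the gas phase.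

Where does the step lead? The path ends with a reaction energy of -43.0 kcal/mol at ωB97M-V/def2-TZVP//B3LYP-D3(BJ)/def2-SVP in the gas phase, in electronic energy, between the minima at the two ends of the path. The calculation also reaches a reaction energy of -40.3 kcal/mol at B3LYP-D3(BJ)/def2-SVP in the gas phase, in electronic energy, between the minima at the two ends of the path. The blind forecast of -46.0 kcal/mol for the reaction energy in electronic energy between the minima at the two ends of the path at ωB97M-V/def2-TZVP//B3LYP-D3(BJ)/def2-SVP in the gas phase proved 3.0 kcal/mol too low.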